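Student: Which groups sit at the reacting atoms of this step, which bonds change, and what barrier belongs to it?

Tutor: Let us take it patiently, starting with the reaction as drawn: `[BH3-:3][NH3+:1].C[C:2](C)=[N:4]c1ccc(C#N)cc1>>[BH2:3][NH2:1].C[CH:2](C)[NH:4]c1ccc(C#N)cc1`.

The step drawn here, read from left to right, is a transfer of two hydrogens from an amine borane to an imine.

On the left, the amine borane joins boron B3 to nitrogen N1, and each of these atoms carries three hydrogens. B3 bears a formal negative charge and N1 a formal positive one. H3 is one of the hydrogens on B3, and H1 is one of the hydrogens on N1. In the imine, C2 carries two methyl groups and a double bond to N4. N4 carries a benzene ring, which has a cyano group para to N4. Now follow the two moving hydrogens. B3-H3 breaks, H3 passes to C2, and the new bond H3-C2 forms. H1-N1 breaks, H1 passes to N4, and the new bond H1-N4 forms. C2-N4 drops to a single bond. On the right, B3 and N1 each carry two hydrogens and no formal charge, while the imine has become an amine with C2 bearing the former H3 and N4 bearing the former H1.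

Every structure stays as optimised in the gas phase; a solvent model changes the energy alone; all barriers rest on electronic energies from B3LYP-D3(BJ)/def2-SVP; a barrier is counted from the separated molecules.

This step has a barrier of 6.2 kcal/mol in the gas phase and one of 15.5 kcal/mol in a conductor-like polarizable continuum model of acetonitrile: a change of +9.3 kcal/mol.

With 117 steps of this class counted, this change of medium moves the barrier by +9.4 kcal/mol in the median; +6.9 kcal/mol to +11.1 kcal/mol covers eight of ten steps; this step, itself counted, lies within that span.

For a further step that belongs to this class, the barrier in the conductor-like model of acetonitrile is estimated as the one in the gas phase plus 9.4 kcal/mol, the margin being 2.5 kcal/mol (so far does the span reach from its median); that margin is on the change of medium alone.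

On the present step 6.2 kcal/mol plus 9.4 kcal/mol comes out at 15.6 kcal/mol, while the conductor-like model of acetonitrile gives 15.5 kcal/mol; the gap, 0.1 kcal/mol, lies inside the margin; without the 9.4 kcal/mol of the rule the gap is 9.3 kcal/mol. B3LYP-D3(BJ)/def2-SVP puts this step's gas-phase barrier too low: on the same geometries ωB97M-V/def2-TZVP gives 14.7 kcal/mol.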